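`CCOC(=O)[CH2:8][N+:7]#[C-:2]`

The reacting atoms sit on a short chain: an ethyl ester group, then the methylene carbon C8, then the isocyano group, with N7 bonded to C8 and C2 at the far end. The step as drawn is `CCOC(=O)[CH2:8][N+:7]#[C-:2]>>CCOC(=O)[CH2:8][C:2]#[N:7]`. As drawn, from left to right, this step is a rearrangement of an isocyanide to a nitrile. The left side is ethyl isocyanoacetate. There C8 carries two hydrogens and the carbonyl carbon of the ester group, and it is bonded to N7. N7 bears a formal positive charge and is triply bonded to C2, which bears a formal negative charge and has no other neighbour. The right side is ethyl cyanoacetate. There C8 carries the same two hydrogens and the same ester group, but its bond to the cyano group runs to C2, and N7 is the terminal atom, triply bonded to C2. Neither C2 nor N7 bears a formal charge on this side. The new bond is C8-C2, and C8-N7 breaks. By reaction energy is meant the difference between the reactant and the product, each at its lowest located minimum; the energies are electronic, in the gas phase; both levels are run on one set of geometries, from B3LYP-D3(BJ)/def2-SVP. This step's reaction energy is -21.3 kcal/mol at B3LYP-D3(BJ)/def2-SVP and -22.3 kcal/mol at B3LYP-D3(BJ)/def2-TZVP: the reaction energy shifts by -1.0 kcal/mol. Over 192 counted steps of this class, the same change of level shifts the reaction energy by -1.6 kcal/mol in the median, by -1.7 kcal/mol to -1.3 kcal/mol in eight of ten; this step is among those counted and lies over that span. With a further step of this class in hand, take 1.6 kcal/mol off the value at B3LYP-D3(BJ)/def2-SVP, and the result estimates that step's reaction energy at B3LYP-D3(BJ)/def2-TZVP, allowing 0.3 kcal/mol, as far as that span reaches from the median; the margin is on the shift between the two levels alone, not on how accurate either level is. On this step: -21.3 kcal/mol less 1.6 kcal/mol gives -22.9 kcal/mol; the calculation at B3LYP-D3(BJ)/def2-TZVP has -22.3 kcal/mol, 0.6 kcal/mol away, outside the margin.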